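Which bonds change in the step `COC(OC)[C:9]([CH:2]=[CH2:4])=[N+:1]=[N-:5]>>COC(OC)[C:9]1=[CH:2][CH2:4][N:5]=[N:1]1`, and between which labelled atoms?

In the reactant `COC(OC)[C:9]([CH:2]=[CH2:4])=[N+:1]=[N-:5]`, C9 is the diazo carbon: it bears the dimethoxymethyl group, a carbon with two methoxy groups and one hydrogen, and it is also bonded to C2 of the vinyl group. C2 carries one hydrogen, and C4, the terminal carbon of that vinyl group, is a methylene end with two hydrogens. N1, bonded to C9, has the formal positive charge, and the terminal N5 has the formal negative charge. The product is `COC(OC)[C:9]1=[CH:2][CH2:4][N:5]=[N:1]1`, a neutral molecule with a five-membered ring that contains two neighbouring nitrogen atoms. As drawn, from left to right, this step is a 1,5-electrocyclisation of a vinyldiazo compound to a 3H-pyrazole.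

The new bond is C4-N5, which closes the ring between the methylene end and the terminal nitrogen. No bond breaks as drawn. C4-C2 drops to a single bond, and C2-C9 rises to a double bond. The carbon-nitrogen bond at C9 is drawn double in the reactant and single in the product, and both formal charges are gone. The dimethoxymethyl group on C9 is the one substituent of the ring.

By reaction energy is meant the difference between the reactant and the product, each at its lowest located minimum; the energies are electronic, in the gas phase; one set of geometries, optimised at B3LYP-D3(BJ)/def2-SVP, serves both levels. At M06-2X/def2-TZVP this step's reaction energy is -11.4 kcal/mol; at ωB97M-V/def2-TZVP it is -14.8 kcal/mol, a shift of -3.4 kcal/mol. Within the class, over 97 counted steps, the median shift is -3.8 kcal/mol, with eight of ten between -4.5 kcal/mol and -3.5 kcal/mol; this step, one of those counted, lies over that span. With a further step of this class in hand, the reaction energy at ωB97M-V/def2-TZVP is estimated as the one at M06-2X/def2-TZVP less 3.8 kcal/mol, give or take 0.7 kcal/mol (how far the span above reaches from its median); it is the shift's spread that the margin measures: how near either level comes to the true value is another matter. On this step: -11.4 kcal/mol less 3.8 kcal/mol gives -15.2 kcal/mol, against -14.8 kcal/mol at ωB97M-V/def2-TZVP, a gap of 0.4 kcal/mol, inside the margin; since the margin is the span's longer side, a step beyond the end nearer the median can still lie inside it.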